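`COC(=O)[N-:6][N+:5](C)=[CH2:4].COC[C:2]#[CH:1]>>COC[C:2]1=[CH:1][CH2:4][N:5](C)[N:6]1C(=O)OC`

`COC(=O)[N-:6][N+:5](C)=[CH2:4].c1ccc([C:2]#[CH:1])nc1>>COC(=O)[N:6]1[N:5](C)[CH2:4][CH:1]=[C:2]1c1ccccn1`

Taken from left to right as drawn, each of the two reactions is a 1,3-dipolar cycloaddition of an azomethine imine to an alkyne.

Both reactions start from the same azomethine imine, `[CH2:4]=[N+:5](C)[N-:6]C(=O)OC`. In it the methylene carbon C4 is double-bonded to N5, which carries a methyl group and the formal positive charge, and N5 is joined to N6, which carries the formal negative charge and a methoxycarbonyl group. Its partner on the left-hand side is a terminal alkyne with hydrogen on C1 and the varied group on C2: `C#CCOC` in the methoxymethyl member, `C#Cc1ccccn1` in the 2-pyridyl member.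

The right-hand side of each reaction is a single neutral molecule: `COC[C:2]1=[CH:1][CH2:4][N:5](C)[N:6]1C(=O)OC` in the methoxymethyl member, `COC(=O)[N:6]1[C:2](c2ccccn2)=[CH:1][CH2:4][N:5]1C` in the 2-pyridyl member. Each is a five-membered ring with two neighbouring nitrogens and one carbon-carbon double bond. Two new bonds stand there, as C4-C1 forms and N6-C2 forms, and these close the ring. C4-N5 drops to a single bond, and the C1-C2 triple bond appears as a double bond. No pair of atoms bonded on the left-hand side comes apart.

The one change from member to member is the group on C2, an atom whose bonds change. In the methoxymethyl member a methylene carbon ties the group to C2, and the ether oxygen stands on that methylene. In the 2-pyridyl member a ring carbon ties the group to C2, and that carbon is next to the ring nitrogen. On the right-hand side the group stands on the ring carbon C2, which is bonded to N6 and double-bonded to C1.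

The same structures, optimised at B3LYP-D3(BJ)/def2-SVP, are used for both kinds of energy, and the harmonic frequencies come from that level; lower means more negative or less positive, and a lower member is named only where the two differ by more than 1.0 kcal/mol; one definition serves both members: right-hand side less left-hand side, taken between the separate, relaxed molecules of the two sides; the four reaction energies are computed at B3LYP-D3(BJ)/def2-SVP for the gas phase; free energy is meant at 298.15 K, with each molecule as an ideal gas at 1 atm; where two molecules become one, the free motion of two is traded for vibration in one, and the entropy so lost puts the reaction energy in free energy above the electronic one.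

The methoxymethyl member's reaction energy in electronic energy amounts to -70.1 kcal/mol, the 2-pyridyl member's to -69.1 kcal/mol: too close to call, the difference being 1.0 kcal/mol.

Taken in free energy, the reaction energy is -52.3 kcal/mol in the methoxymethyl member's case and -51.1 kcal/mol in the 2-pyridyl member's; the difference comes to 1.2 kcal/mol, and the lower value belongs to the methoxymethyl member.

The 2-pyridyl member's reaction energy less the methoxymethyl member's equals the energy of an exchange on paper, in which the 2-pyridyl member's reaction runs forwards and the methoxymethyl member's backwards.

The methoxymethyl member's reaction energy shifts by +17.8 kcal/mol between electronic energy and free energy; the 2-pyridyl member's shifts by +18.0 kcal/mol; the difference reads +1.0 kcal/mol in electronic energy and +1.2 kcal/mol in free energy and so changes by 0.2 kcal/mol.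

The count for this class covers 263 pairs built from 257 reactions: by size, reaction energies shift by 18.0 kcal/mol in the median and differences change by 0.5 kcal/mol; eight in ten differences change by no more than 1.0 kcal/mol; a lower member is named in electronic energy in 197 pairs; in free energy that member stays lower in 194, gives way in none, and the call is too close in 3; this pair was itself counted for the class.

In the case of one more pair from this class, no correction is applied: the difference in electronic energy is taken over in free energy, and eight times out of ten that misses by 1.0 kcal/mol or less; the ranking is kept in 194 of 197 ranked pairs; single reaction energies are shifted at least twice as much, 18.0 kcal/mol against 0.5 kcal/mol in the median; agreement between the two settings is counted; the accuracy of the harmonic treatment is a separate matter.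

Carried over unchanged, this pair's difference would be off by 0.2 kcal/mol, within the 1.0 kcal/mol allowed; the call is too close in electronic energy; in free energy the lower reaction energy belongs to the methoxymethyl member.

How often such an estimate holds was counted on some computed cases of the class; for further cases it may hold less often.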